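The ring in which the bonds change has five atoms, marked by the labels in `Cl[C:7]#[N+:4][N-:5]c1ccccc1.N#Cc1cccc([C:1]#[CH:9])c1>>N#Cc1cccc(-[c:1]2[n:5](-c3ccccc3)[n:4][c:7](Cl)[cH:9]2)c1`: C7, N4 and N5 from the first molecule, C1 and C9 from the second. The first molecule is a short open chain. At one end stands C7, which bears a chlorine atom and is triple-bonded to N4. N4 carries a formal positive charge and is bonded to N5, which carries a formal negative charge and bears a phenyl group. The second molecule is built around a carbon-carbon triple bond between C1 and C9. C9 stands at the end of the molecule and bears a hydrogen atom. C1 bears a benzene ring, and that ring has a cyano group in the meta position to C1. The two molecules meet end to end: C7-C9 forms between the chlorine-bearing carbon and the hydrogen-bearing carbon, N5-C1 forms between the phenyl-bearing nitrogen and the carbon with the cyano-substituted ring, and the two new bonds close a five-membered ring with N4 and N5 side by side in it. In that ring the two triple bonds are gone, the formal charges on N4 and N5 are gone, and N4 is the one ring atom that bears no group.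

We have computed 31 reactions of this reaction's class ourselves and counted them into a card (a summary in numbers, counted over reactions of one class); as drawn, each of them is a 1,3-dipolar cycloaddition of a nitrile imine to an alkyne; all of them pair a nitrile imine with a terminal alkyne; the card takes, of each reaction, the path that bonds the substituted carbon of the alkyne to the nitrogen end of the dipole; in all they have 17 to 23 non-hydrogen atoms. The level is ωB97M-V/def2-TZVP//B3LYP-D3(BJ)/def2-SVP in the gas phase, the energies are electronic, and a barrier counts from the separated molecules. The card's barriers: median 3.2 kcal/mol; eight in ten from 1.7 kcal/mol to 7.0 kcal/mol. Tried on its own members, each left out in turn, the median of the others misses the calculated barrier by 2.1 kcal/mol on the mean; 55% of these estimates lie within two kcal/mol. For this reaction the estimate, the median of the other members, is 3.5 kcal/mol. The barrier that the calculation finds for this reaction is 1.4 kcal/mol. Against the card's middle eight tenths this barrier lies under the span's lower end. The estimate came out 2.1 kcal/mol too high, a miss about as large as the card's mean error of 2.1 kcal/mol. At the saddle point, C7-C9 measures 2.26 Å to 2.34 Å in eight of ten of the card's reactions, 2.30 Å by the card's estimate and 2.30 Å in the calculation; N5-C1 measures 2.55 Å to 2.81 Å in eight of ten of the card's reactions, 2.67 Å by the card's estimate and 2.81 Å in the calculation.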